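Which bonds have to be made and broken between the named atoms of `C[CH-:6][S@@+:2](C)[C:3](C)(C)[CH3:7]>>C[CH2:6][S:2]C.C[C:3](C)=[CH2:7]`?

The step drawn here, read from left to right, is an alpha',beta elimination of a free sulfonium ylide over five centres, the ylide carbon taking the beta hydrogen, giving an alkene and a sulfide.

H7 passes from C7 to C6: H7-C6 forms and H7-C7 breaks. C3-S2 breaks, and C7-C3 rises to a double bond.

What sits at the reacting atoms? S2 carries the formal positive charge and three carbons: C6, C3 and a methyl group. C6 carries the formal negative charge, one hydrogen and a methyl group. C3 carries two methyl groups beside C7, and C7 is a methyl carbon with H7 among its three hydrogens.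

What comes out? The sulfide is ethyl methyl sulfide, in which C6 is a methylene carbon joined to S2. The alkene is isobutene, with C7 as its methylene end. Neither product carries a formal charge.

Every structure stays as optimised in the gas phase; a solvent model changes the energy alone; barriers are heights above the reactant at its lowest located minimum; all barriers rest on electronic energies from B3LYP-D3(BJ)/def2-SVP.

The barrier of this step is 9.4 kcal/mol in the gas phase, 10.6 kcal/mol in a conductor-like polarizable continuum model of acetonitrile, a shift of +1.2 kcal/mol with the change of medium.

Looking at all 62 counted steps of this class, the median of the shifts is +1.2 kcal/mol, and +0.3 kcal/mol to +2.2 kcal/mol is the span of eight in ten; this step, itself counted, lies within that span.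

When a further step of the class is taken up, the barrier in the gas phase plus 1.2 kcal/mol serves as the estimate of the one in the conductor-like model of acetonitrile; that estimate has a margin of 1.0 kcal/mol, the farthest that the span runs from its median; the margin is as wide as the shift scatters in the class and says nothing of a model's accuracy; with 1.0 kcal/mol of margin on 1.2 kcal/mol, eight cases of ten share the sign of the shift, while its size runs from +0.3 kcal/mol to +2.2 kcal/mol: which way is settled, how far is not.

For the step at hand, 9.4 kcal/mol plus 1.2 kcal/mol gives 10.6 kcal/mol, the very value computed in the conductor-like model of acetonitrile, to the tenth; the barrier in the gas phase, left as it is, lies 1.2 kcal/mol from the value computed in the conductor-like model of acetonitrile. B3LYP-D3(BJ)/def2-SVP puts this step's gas-phase barrier too low: on the same geometries ωB97M-V/def2-TZVP gives 18.9 kcal/mol.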